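`O[CH2:6][C@H:1]1C[C@H:4]1[OH:7]`

Start with the ring of six reacting atoms at the saddle point, H6, C6, C1, C4, O7 and H7, and read them off the reaction as drawn: `O[CH2:6][C@H:1]1C[C@H:4]1[OH:7]>>[H][H].O/[CH:6]=[CH:1]/C[CH:4]=[O:7]`. The bonds that change in this step: a hydrogen-hydrogen bond forms, a carbon-carbon bond breaks, a carbon-hydrogen bond breaks, a hydrogen-oxygen bond breaks, a carbon-carbon single bond becomes a double bond and a carbon-oxygen single bond becomes a double bond; the members of its class, steps that start from one molecule, drawn from two public data sets and recomputed here, share this pattern. The sorting looks at the changing bonds and at which of them share an atom, at nothing beyond in the molecule; the members hold up to 8 non-hydrogen atoms. What is the starting molecule? It is a cyclopropane, and its three-membered ring holds C1, C4 and an unlabelled methylene carbon. C1 carries one hydrogen and the side-chain carbon C6. C6 is a methylene carbon with H6 among its two hydrogens, and it bears an unlabelled hydroxyl group. C4 carries one hydrogen and the hydroxyl group made of O7 and H7. Which bonds are lost? You can count three: C6-H6 breaks, O7-H7 breaks, and C1-C4, the ring bond between the two substituted carbons, breaks. Which bond is new? H6-H7 forms, and that gives a molecule of dihydrogen. What about the atoms between the two departing hydrogens? C6-C1 rises to a double bond, and C4-O7 rises to a double bond. And what do you hold at the product end? Beside the dihydrogen stands an open chain. C6 now bears the hydroxyl group and one hydrogen, in an enol drawn trans across C6-C1. C4 is now an aldehyde carbon with one hydrogen, and the unlabelled methylene carbon links C1 to C4. Measured from the minimum at the reactant end of the path, the two barriers share one level, B3LYP-D3(BJ)/def2-SVP, which also gave geometries and harmonic frequencies; the gas counts as ideal, 1 atm, 298.15 K; in this class one molecule passes through the saddle point. Three terms lead from the electronic barrier to the free energy of activation: zero-point energy, thermal enthalpy, and minus the temperature times the entropy, each as a change. -5.3 kcal/mol: that is the correction of this step, whose barrier is 51.5 kcal/mol in electronic energy and 46.2 kcal/mol in free energy. Counted over 41 of the class's steps, the correction has a median of -7.5 kcal/mol; the middle four fifths reach from -8.7 kcal/mol to -5.5 kcal/mol; the step told here lies over that range. To estimate a further step of this class, take 7.5 kcal/mol off its electronic barrier and expect to be within 2.0 kcal/mol, as for at least four in five counted steps. 51.5 kcal/mol less 7.5 kcal/mol leaves 44.0 kcal/mol; computed: 46.2 kcal/mol; the gap, 2.2 kcal/mol, lies outside the margin. This step's electronic barrier is better taken from ωB97M-V/def2-TZVP, which on the same geometries gives 60.6 kcal/mol.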